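The bonds to be made in `CS(=O)(=O)[N:2]=[N+:6]=[N-:3].FC(F)[C:9]#[CH:4]>>CS(=O)(=O)[n:2]1[n:6][n:3][cH:4][c:9]1C(F)F` are N2-C9 and N3-C4. No bond breaks as drawn. N2-N6 and N6-N3, drawn double in the azide, become ring bonds, and so does C9-C4, drawn triple in the alkyne. The azide is an open chain of three nitrogen atoms, with N6 in the middle bearing the formal positive charge and N3 at the end bearing the formal negative charge. The product `CS(=O)(=O)[n:2]1[n:6][n:3][cH:4][c:9]1C(F)F` holds a five-membered ring of three nitrogen atoms and two carbon atoms. In the alkyne `[CH:4]#[C:9]C(F)F`, C9 carries the difluoromethyl group and C4 carries a hydrogen. The drawing joins C9 to N2 and C4 to N3, and the difluoromethyl group ends up on the ring carbon beside N2.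

This alkyne stays in all four members, and only the group on N2 varies. That group stands directly on a reacting atom, at the end of the azide chain away from N3, and in every product it remains on N2, now a ring nitrogen. In the methylsulfonyl member, `CS(=O)(=O)[N:2]=[N+:6]=[N-:3]`, N2 is bonded to sulfur, which also carries two oxygen atoms and a methyl group. In the other three, N2 is bonded to carbon, and they divide by the kind of carbon. The allyl member, `C=CC[N:2]=[N+:6]=[N-:3]`, has a methylene carbon on N2, with a carbon-carbon double bond beyond it. The vinyl member, `C=C[N:2]=[N+:6]=[N-:3]`, has the carbon on N2 as one end of its double bond. The pentafluorophenyl member, `[N-:3]=[N+:6]=[N:2]c1c(F)c(F)c(F)c(F)c1F`, has a ring carbon on N2, and every other ring carbon bears fluorine.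

How high is the climb to the saddle point for each group on N2, and which other quantity changes along with it? For the climb itself, what follows is electronic energy at ωB97M-V/def2-TZVP on geometries from B3LYP-D3(BJ)/def2-SVP in the gas phase, with each barrier counted from the separated molecules, wherever nothing else is named. In the calculation, in rising order of the barrier in electronic energy above the separated molecules at ωB97M-V/def2-TZVP//B3LYP-D3(BJ)/def2-SVP in the gas phase: the pentafluorophenyl member, 14.8 kcal/mol; the allyl member, 16.2 kcal/mol; the methylsulfonyl member, 17.5 kcal/mol, and the vinyl member, 17.7 kcal/mol, about the same. These barriers span a range of 2.9 kcal/mol between the lowest and the highest value of the barrier in electronic energy above the separated molecules at ωB97M-V/def2-TZVP//B3LYP-D3(BJ)/def2-SVP in the gas phase in the series.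

The first candidate is the structure of the saddle point. For the new bonds, the bond orders are of Wiberg's kind, in the IAO basis, at B3LYP-D3(BJ)/def2-SVP. The transition state is early in all four members. Which of the two new bonds has come further? N2-C9 stands at 21% of its change in bond order at the transition state of the methylsulfonyl member, and N3-C4 stands at 24% of its change in bond order. At the transition state of the methylsulfonyl member, N3-C4 and N2-C9 are about equally far along. Two azides carry a carbon-carbon double bond in the group on N2. At the transition state of the allyl member, N3-C4 and N2-C9 are about equally far along, and at the transition state of the vinyl member, N3-C4 and N2-C9 are about equally far along. The pentafluorophenyl member has its own pair of values: N2-C9 stands at 20% of its change in bond order at the transition state of the pentafluorophenyl member, and N3-C4 stands at 25% of its change in bond order.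

How evenly do the two new bonds change? The optimised structures carry a synchronicity of 0.94 at the transition state of the methylsulfonyl member and a synchronicity of 0.99 at the transition state of the allyl member. The calculation gives a synchronicity of 0.95 at the transition state of the vinyl member and a synchronicity of 0.90 at the transition state of the pentafluorophenyl member.

A single distance comes next, the one between the nitrogen that bears the varied group and the carbon that bears the difluoromethyl group. The saddle points stand with N2-C9 at 2.17 Å at the transition state of the methylsulfonyl member and N2-C9 at 2.17 Å at the transition state of the allyl member. The two remaining azides have N2-C9 at 2.20 Å at the transition state of the vinyl member and N2-C9 at 2.22 Å at the transition state of the pentafluorophenyl member.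

Now the computed reaction energies. In rising order of the reaction energy in electronic energy between the separate, relaxed molecules of the two sides at ωB97M-V/def2-TZVP//B3LYP-D3(BJ)/def2-SVP in the gas phase: the allyl member, -78.2 kcal/mol; the vinyl member, -74.6 kcal/mol, and the pentafluorophenyl member, -73.7 kcal/mol, about the same; the methylsulfonyl member, -67.4 kcal/mol. Does the reaction energy go along with the barrier here? Among the four members, in three of the four pairs that differ in both, the lower barrier in electronic energy above the separated molecules at ωB97M-V/def2-TZVP//B3LYP-D3(BJ)/def2-SVP in the gas phase goes with the lower reaction energy between the separate, relaxed molecules of the two sides, in the other one with the higher; in one further pair the barrier differs though the reaction energy does not.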